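`c1ccc([N-:8][N+:7]#[CH:4])cc1.CO[CH:3]=[CH2:1]>>CO[C@@H:3]1[CH:4]=[N:7][N:8](c2ccccc2)[CH2:1]1`

`c1ccc([N-:8][N+:7]#[CH:4])cc1.C[CH:3]=[CH2:1]>>C[C@H:3]1[CH:4]=[N:7][N:8](c2ccccc2)[CH2:1]1`

Each of the two reactions drawn here, read from left to right, is a 1,3-dipolar cycloaddition of a nitrile imine to an alkene.

Both the methoxy member and the methyl member start from the same nitrile imine: a chain of C4, N7 and N8, with a hydrogen on C4, a phenyl ring on N8, a formal positive charge on N7 and a formal negative charge on N8. Each member joins this molecule to an alkene whose double bond runs from C3 to the methylene end, C1. In both reactions, C4-C3 forms at one end of the chain and N8-C1 forms at the other. The drawing shows no bond breaking outright. C3-C1 drops to a single bond, and C4-N7 drops to a double bond from the triple bond drawn in the reactant. One group is changed. The alkene of the methoxy member is methyl vinyl ether, with a methoxy group on C3; that of the methyl member is propene, with a methyl group on C3. The changed group thus stands directly on an atom of the new C4-C3 bond. Each product is a five-membered ring of C3, C4, N7, N8 and C1, which keeps the phenyl ring on N8 and the changed group on C3.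

The zero of both barriers is the separated molecules; no structure is optimised anew for the other kind of energy: geometries and harmonic frequencies are those of B3LYP-D3(BJ)/def2-SVP; gaps of 1.0 kcal/mol or less are left uncalled; the level and the medium stay the same throughout: B3LYP-D3(BJ)/def2-SVP, in the gas phase; the zero-point-corrected energy is the electronic energy plus the zero-point energy of the harmonic vibrations.

For the methoxy member the barrier in electronic energy is 7.0 kcal/mol, for the methyl member it is 4.6 kcal/mol: the two lie 2.4 kcal/mol apart, and the methyl member has the lower barrier.

In the zero-point-corrected energy one finds a barrier of 7.8 kcal/mol for the methoxy member and of 5.8 kcal/mol for the methyl member; between the two lies a gap of 2.0 kcal/mol, the methyl member being the lower.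

With the change of the kind of energy the methoxy member's barrier moves by +0.8 kcal/mol and the methyl member's by +1.2 kcal/mol; the gap, the methyl member's barrier less the methoxy member's, goes from -2.4 kcal/mol to -2.0 kcal/mol: a move of 0.4 kcal/mol.

For the 51 pairs counted in this class, which 66 reactions make up, the median size of a barrier's move is 1.4 kcal/mol, that of a gap's move 0.2 kcal/mol; 0.3 kcal/mol or less is the move of eight gaps in ten; 34 of the pairs have a gap that is called in electronic energy: in the zero-point-corrected energy the order is kept in 32 of these, turned round in none and too close to call in 2; this pair is one of those counted.

Where a further pair of the class comes in, the gap in the zero-point-corrected energy is estimated as the gap in electronic energy, plus or minus 0.3 kcal/mol in eight cases of ten; a single barrier is another matter: its median move, 1.4 kcal/mol, is at least twice the gap's, 0.2 kcal/mol; these numbers are on the change of the kind of energy alone, not on how true the harmonic treatment is.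

For this pair the gap's move is 0.4 kcal/mol: beyond the 0.3 kcal/mol that covers eight cases of ten; and the order stands: the lower barrier is the methyl member's in electronic energy and in the zero-point-corrected energy.

How often such an estimate holds was counted on some computed cases of the class; for further cases it may hold less often.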